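Student: What changes in this molecule when it closes up, and what can I carry from it to a further step?

Tutor: Start with the groups on and beside the atoms that become joined in the reaction as drawn, `COC(OC)/[C:9]([CH:5]=[CH2:4])=[CH:1]/[CH:3]=[C:6]=O>>COC(OC)[C:9]1=[CH:5][CH2:4][C:6](=O)[CH:3]=[CH:1]1`. The step drawn here, read from left to right, is a six-electron ring closure of a dienylketene to a cyclohexa-2,4-dienone. The reactant is an open chain with a ketene group at one end, whose central carbon is C6, and a vinyl group at the other, whose methylene end is C4. Neither C6 nor C4 bears a substituent. The neighbouring chain carbons C3 and C5 each carry one hydrogen and no further group. The chain's one substituent is a dimethoxymethyl group, and it stands on C9, the carbon that holds the vinyl group. The product is a single six-membered ring with a carbonyl group in it, and the former methylene end is now a ring methylene beside that carbonyl carbon. On the product side one bond is new: C6-C4 forms, and it closes the ring. No link between two atoms is gone outright. The drawn double bonds change places along the chain. C6-C3 drops to a single bond, C1-C9 drops to a single bond, and C5-C4 drops to a single bond. C3-C1 rises to a double bond, and C9-C5 rises to a double bond. The class is one in which one molecule becomes another; a single level serves throughout, B3LYP-D3(BJ)/def2-SVP in the gas phase, for geometries and harmonic frequencies too; both reaction energies are differences between the reactant and the product, each at its lowest located minimum, product side less reactant side; free energies are for ideal gases at 298.15 K, each species at 1 atm. This step has an electronic reaction energy of -24.1 kcal/mol; in free energy it stands at -21.6 kcal/mol: a correction of +2.5 kcal/mol. The number of molecules stays the same, so translation and nearly all rotation carry over: the entropy term alone comes to +1.6 kcal/mol; beside the entropy term stands +0.9 kcal/mol of zero-point energy and thermal enthalpy. Leaving the class aside and counting all 14,077 computed steps in which one molecule becomes another, none larger than 26 non-hydrogen atoms, the median correction is 0.0 kcal/mol, four in five from -1.7 kcal/mol to +2.8 kcal/mol; so a step of no known class is estimated by its electronic reaction energy unchanged, with 2.8 kcal/mol as the margin. In this class by itself 127 steps are counted: a median correction of +3.4 kcal/mol, with four in five from +2.6 kcal/mol to +4.3 kcal/mol; this step's own correction lies under that range. Knowing the class sharpens the estimate: add 3.4 kcal/mol to the electronic reaction energy of a further step to reach the one in free energy, margin 0.9 kcal/mol, as far as that range reaches from the median; it is the correction's spread that the margin measures: how accurate the reaction energy is at this level is another matter. On this step the coarser rule adds nothing: -24.1 kcal/mol against -21.6 kcal/mol computed, 2.5 kcal/mol apart, inside the coarser rule's margin of 2.8 kcal/mol. Worked with the class's median, -24.1 kcal/mol plus 3.4 kcal/mol comes to -20.7 kcal/mol, 0.9 kcal/mol from the computed -21.6 kcal/mol, inside the class's margin of 0.9 kcal/mol; here the class's rule comes nearer; a step beyond the end of the class's range that lies nearer the median can still lie inside the class's margin, which is that range's longer side.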